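The bonds to be made and broken, named by their atom labels, are read from the reaction as drawn: `O=[C:6]1[CH2:9][C@H:8](C2CCC2)[CH2:1]1>>O=[C:6]=[CH2:9].C1CC([CH:8]=[CH2:1])C1`. The step drawn here, read from left to right, is a [2+2] cycloreversion of a cyclobutanone to a ketene and an alkene. Two bonds break, C9-C8 and C1-C6, and these two share no atom. The reactant `O=[C:6]1[CH2:9][CH:8](C2CCC2)[CH2:1]1` is one molecule with two four-membered rings: the ketone ring and, attached to it as a substituent, a cyclobutyl group. In the ketone ring, C6 is the carbonyl carbon, C9 and C1 are methylene carbons, and C8 is the carbon bearing the cyclobutyl group. The product side holds two molecules. The ketene `[CH2:9]=[C:6]=O` is built from C6, C9 and the oxygen, and in it C9-C6 rises to a double bond. The alkene `[CH2:1]=[CH:8]C1CCC1` takes up C8 and C1, and in it C8-C1 rises to a double bond, with C1 as a methylene end. Each new double bond joins two atoms that are already neighbours in the ketone ring of the reactant. Energies, geometries and harmonic frequencies alike come from B3LYP-D3(BJ)/def2-SVP, gas phase; for both reaction energies the reactant side's energy is taken off the product side's: a difference between the separate, relaxed molecules of the two sides; in this class one molecule becomes two. This step's reaction energy: 27.0 kcal/mol in electronic energy, 22.4 kcal/mol with zero-point energy; the correction is -4.6 kcal/mol. Every vibration keeps some energy even at absolute zero, its zero-point energy; one molecule ends as two, so some vibrations have turned into free motion, and the product side holds less zero-point energy. For the 8,144 computed steps of whatever class in which one molecule becomes two, the largest with 24 non-hydrogen atoms, the corrections have their median at -3.8 kcal/mol; -5.0 kcal/mol to -2.4 kcal/mol holds four in five; for any such step of a class not counted here: take 3.8 kcal/mol off its electronic reaction energy; margin 1.4 kcal/mol. Counting this class alone, 53 steps give a median correction of -4.6 kcal/mol, four in five between -5.0 kcal/mol and -4.4 kcal/mol; the step told here stands inside that range. Knowing the class sharpens the estimate: take 4.6 kcal/mol off the electronic reaction energy of a further step to reach the one with zero-point energy, margin 0.4 kcal/mol, that range's farthest reach from its median; such a margin covers the correction alone and says nothing of how accurate either reaction energy is. On this step the coarser rule gives 23.2 kcal/mol against 22.4 kcal/mol computed: 0.8 kcal/mol apart, inside the coarser rule's margin of 1.4 kcal/mol. With the class's median, 27.0 kcal/mol less 4.6 kcal/mol, the estimate for this step, 22.4 kcal/mol, meets the computed value to the tenth; here the class's rule comes nearer.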